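Let us begin with what the forecaster has in front of it: the structures, the bonds that change, the level and the medium. It has no number from the calculation, no energy, no distance and no charge. We write the step on the board: `Clc1c[c:2]([N:5]=[N+:8]=[N-:4])[n:9]cn1>>Clc1c[c:2]2[n:5][n:8][n:4][n:9]2cn1`. As drawn, from left to right, this step is an azide-tetrazole ring closure.

Let us read the drawing slowly. N9 is a ring nitrogen bonded to C2. The same carbon carries a chain of three nitrogens, with N5 on the carbon, N8 in the middle and N4 at the free end. As drawn, nothing breaks, and N9-N4 forms. The drawn product has a five-membered ring fused to the six-membered ring that carries the chlorine.

Now the forecaster's reasoning. In the forecaster's view two things should set the barrier. The chain should have to turn N4 toward N9. N9 should then have to attack the weakly electrophilic end of the chain. The forecaster reasoned that the second ring nitrogen and the chlorine should both draw electron density from N9. It concluded that N9 should be a poor nucleophile and that the closure should be slow. For the new bond, the forecaster argued that the chain should have to bend and that the ring should develop only at close contact. It expected N9-N4 to stay some way off its product length at the saddle point. The forecaster assumed a step near thermoneutral or mildly endothermic and expected a transition state neither clearly early nor clearly late.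

With that on the board, we turn to the computed path. Unless something else is named, an energy here is an electronic energy at ωB97M-V/def2-TZVP on geometries from B3LYP-D3(BJ)/def2-SVP in the gas phase, and a barrier is counted from the reactant at its lowest located minimum. The path runs in one stage. The calculation finds a barrier in electronic energy above the reactant at its lowest located minimum at ωB97M-V/def2-TZVP//B3LYP-D3(BJ)/def2-SVP in the gas phase that comes to 21.7 kcal/mol. The blind forecast of 27.0 kcal/mol for the barrier in electronic energy above the reactant at its lowest located minimum at ωB97M-V/def2-TZVP//B3LYP-D3(BJ)/def2-SVP in the gas phase lies 5.3 kcal/mol over the calculated value. Between the two sides of the step stands a 1.5 kcal/mol reaction energy in electronic energy between the separate, relaxed molecules of the two sides at ωB97M-V/def2-TZVP//B3LYP-D3(BJ)/def2-SVP in the gas phase.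

Next we look at the new bond. The optimised structures give an N9-N4 distance of 1.36 Å at the product end of the path and an N9-N4 distance of 1.93 Å at the transition state. The forecast of 1.95 Å for N9-N4 is 0.02 Å longer than the calculated value and counts as a hit.

That leaves the electrons. Charges are IAO charges and bond orders are Wiberg bond orders in the IAO basis, at B3LYP-D3(BJ)/def2-SVP. On the ring side of the new bond, the calculation places -0.34 e on N9 at the reactant end of the path and -0.20 e on N9 at the transition state. On the chain side, it places -0.10 e on N4 at the reactant end of the path and -0.05 e on N4 at the transition state. Bond by bond, we have N9-N4 with a bond order of 0.48, C2-N5 with a bond order of 1.24 and N8-N4 with a bond order of 2.09. N9-N4 stands at 41% of its change in bond order. On the position of the saddle point along the path: the blind forecast that the transition state would be central holds: the saddle point is central.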